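The first look goes to the ring on the left of `N#Cc1cccc([C:6]2=[C:1](C(F)(F)F)[CH2:5][O:9][C:8](=O)[CH2:7]2)c1>>N#Cc1cccc([C:6]([C:1](C(F)(F)F)=[CH2:5])=[CH2:7])c1.O=[C:8]=[O:9]`. The forecaster pictured a ring that would come apart across two bonds in a single event, with no intermediate on the way.

The step drawn here, read from left to right, is a retro-hetero-Diels-Alder loss of carbon dioxide from a 3,6-dihydro-2-pyranone to a diene.

The ring holds six atoms: C6, C1, C5, O9, C8 and C7. C6 carries the benzene ring with its cyano group, and C1 carries the trifluoromethyl group. C5 and C7 are methylene carbons, and C8 is the carbonyl carbon of the ester. Two bonds must break, C5-O9 and C7-C8. C7-C6 rises to a double bond and C1-C5 rises to a double bond, while C6-C1 drops to a single bond. O9-C8 rises to a double bond in the carbon dioxide that leaves, and the diene `C=C(C(=C)C(F)(F)F)c1cccc(C#N)c1` remains.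

The forecaster reasoned that both bonds would lengthen in one transition state, though to different degrees. It thought that C5-O9 would be the weaker and more polar of the two, so that it should be further along. The forecaster argued that the aryl ring on C6 would help C7-C8 to stretch, and that this bond should still trail. The forecaster judged that the trifluoromethyl group would temper the unevenness and would work against any lowering of the barrier. The forecaster inferred a central transition state from a rough balance of energy between the lactone and its products. It guessed a figure for the barrier, and it guessed a stretched C5-O9 with C7-C8 somewhat longer still.

The geometry of the breaking bonds is the place to begin. The transition state has a single imaginary frequency of 514i cm-1, and the path has a single stage. The path carries the carbon-carbon bond from a C7-C8 distance of 1.52 Å at the reactant end of the path to a C7-C8 distance of 1.77 Å at the transition state. The forecast of 2.25 Å for C7-C8 was 0.48 Å too long. The carbon-oxygen bond travels from a C5-O9 distance of 1.43 Å at the reactant end of the path to a C5-O9 distance of 2.18 Å at the transition state. The forecast of 2.10 Å for C5-O9 was 0.08 Å too short, which counts as a hit.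

Lengths alone leave open how much of each bond has gone. By bond order is meant the Wiberg bond order in the IAO basis, by charge the IAO charge, at B3LYP-D3(BJ)/def2-SVP. The two breaking bonds appear as C7-C8 with a bond order of 0.61 at the transition state and C5-O9 with a bond order of 0.27. The carbon framework of the diene shows C7-C6 with a bond order of 1.28, C1-C5 with a bond order of 1.51 and C6-C1 with a bond order of 1.30. The leaving unit shows O9-C8 with a bond order of 1.52. C7-C8 has made 37% of its change in bond order, and C5-O9 has made 71% of its change in bond order. The two breaking bonds have made 54% of their change in bond order on average, and the structure has a synchronicity of 0.68 at the transition state. On its place along the path, the blind forecast that the transition state would be central holds: the transition state is central.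

Along the path C7-C8 lags behind C5-O9. The imaginary mode divides the motion in its own way: C7-C8 makes up 61% of the stretching of the two breaking bonds in the imaginary mode, and C5-O9 makes up 39% of the stretching of the two breaking bonds in the imaginary mode. The leaving oxygen shows a charge of -0.32 e on O9 at the reactant end of the path and then a charge of -0.42 e on O9 at the transition state. The carbon bound to it shows a charge of 0.52 e on C8 at the reactant end of the path and then a charge of 0.54 e on C8 at the transition state.

The remaining question is the height of the climb, and that needs a convention. Energies are given in electronic energy at ωB97M-V/def2-TZVP//B3LYP-D3(BJ)/def2-SVP in the gas phase, unless something else is named, and a barrier is counted from the minimum at the reactant end of the path. The overall step comes with a reaction energy in electronic energy between the minima at the two ends of the path at ωB97M-V/def2-TZVP//B3LYP-D3(BJ)/def2-SVP in the gas phase that comes to -3.3 kcal/mol. What does a surrounding medium do to the barrier? Going from the gas phase to the SMD (solvation model based on density) continuum model of toluene at B3LYP-D3(BJ)/def2-SVP, in electronic energy, moves the barrier, counted from the reactant at its lowest located minimum, by 0.5 kcal/mol, which counts as about the same. Going from the gas phase to the SMD (solvation model based on density) continuum model of acetonitrile at B3LYP-D3(BJ)/def2-SVP, in electronic energy, moves the barrier, counted from the reactant at its lowest located minimum, by 0.3 kcal/mol, which counts as about the same. The functionals can then be set side by side on the same geometries. The barrier in electronic energy above the minimum at the reactant end of the path in the gas phase, always with the saddle point and the minima on both sides as optimised at B3LYP-D3(BJ)/def2-SVP, comes to 37.8 kcal/mol at B3LYP-D3(BJ)/def2-SVP, 46.2 kcal/mol at M06-2X/6-31G(d), 41.0 kcal/mol at PBE0-D3(BJ)/def2-TZVP, 42.1 kcal/mol at ωB97X-D/6-311+G(d,p) and 43.6 kcal/mol at ωB97M-V/def2-TZVP. The blind forecast of 36.0 kcal/mol for the barrier in electronic energy above the minimum at the reactant end of the path at ωB97M-V/def2-TZVP//B3LYP-D3(BJ)/def2-SVP in the gas phase was 7.6 kcal/mol too low.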